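`CN1[CH2:3][CH:7]=[C:6](Cc2ccccc2)[CH2:5]1>>Cn1[cH:3][cH:7][c:6](Cc2ccccc2)[cH:5]1.[H][H]`

`CN1[CH2:3][CH:7]=[CH:6][CH2:5]1>>Cn1[cH:3][cH:7][cH:6][cH:5]1.[H][H]`

The two reactions shown share their class: either one, taken from left to right as drawn, is a loss of dihydrogen from a five-membered ring (a 1,4-elimination across the ring).

The benzyl member and the hydrogen member are built on one core: a five-membered ring of one nitrogen and the four carbons C3, C7, C6 and C5, with a methyl group on the nitrogen. On the left-hand side of each reaction stands a single molecule, this ring with a double bond between C7 and C6. The two ring carbons bonded to nitrogen, C3 and C5, carry two hydrogens each, among them H3 on C3 and H5 on C5. On the right-hand side stand two molecules: the ring, with one hydrogen left on each of C3 and C5, and dihydrogen. The right-hand side has the new H3-H5 bond. The H3-C3 bond and the C5-H5 bond are gone. C3-C7 rises to a double bond, C6-C5 rises to a double bond, and C7-C6 drops to a single bond. The one group that is changed sits on C6, on both sides of the arrow: a benzyl group in the benzyl member, a plain hydrogen in the hydrogen member. C6 is joined to C5, one of the two carbons that give up a hydrogen, and C7 stands between C6 and C3, the other one. C6 keeps this group, and its own ring bonds, C7-C6 and C6-C5, are bonds that change.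

Lower means more negative or less positive, and a lower member is named only where the two differ by more than 1.0 kcal/mol; for both members the reaction energy is taken between the separate, relaxed molecules of the two sides, right-hand side less left-hand side; at neither level is a structure relaxed again: reactants and products stand as optimised at B3LYP-D3(BJ)/def2-SVP; only the level changes; the reaction energies stay electronic and in the gas phase.

For the reaction energy at M06-2X/def2-TZVP the calculation returns 5.2 kcal/mol for the benzyl member and 3.1 kcal/mol for the hydrogen member: a difference of 2.1 kcal/mol, and the hydrogen member lies lower.

At ωB97M-V/def2-TZVP, 7.4 kcal/mol is computed as the reaction energy of the benzyl member, 5.3 kcal/mol as that of the hydrogen member, so that the hydrogen member lies 2.1 kcal/mol lower.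

The difference, the hydrogen member's reaction energy less the benzyl member's, is what a formal exchange would cost or give: the hydrogen member's reaction forwards together with the benzyl member's backwards.

The step from M06-2X/def2-TZVP to ωB97M-V/def2-TZVP changes the reaction energy of the benzyl member by +2.2 kcal/mol and that of the hydrogen member by +2.2 kcal/mol: the difference stays at -2.1 kcal/mol, the same to the tenth.

The count for this class covers 213 pairs built from 178 reactions: a pair's difference changes by a median of 0.1 kcal/mol, against 1.3 kcal/mol for a reaction energy alone, both as sizes; in eight pairs out of ten the change is 0.2 kcal/mol or less; 90 pairs can be ranked at M06-2X/def2-TZVP, and at ωB97M-V/def2-TZVP the ranking is unchanged in 87, reversed in none and lost, as too close, in 3; this pair is part of that count.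

For a pair of the class that was not counted, the difference at M06-2X/def2-TZVP serves as the estimate at ωB97M-V/def2-TZVP, to within 0.2 kcal/mol eight times out of ten; in 87 of the 90 ranked pairs the lower member stays the same; one reaction energy alone shifts by 1.3 kcal/mol in the median, at least double the 0.1 kcal/mol of a difference; the accuracy of either level is not what these counts test.

The rule holds exactly here: the difference is the same to the tenth at both settings; at M06-2X/def2-TZVP as at ωB97M-V/def2-TZVP, the lower reaction energy belongs to the hydrogen member.

How often such an estimate holds was counted on some computed cases of the class; for further cases it may hold less often.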